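`CC(=O)[C:5]1=[C:10](C)[O:4][C:8](=[O:3])[C:7]1=[O:9]>>CC(=O)[C:5]([C:10](C)=[O:4])=[C:7]=[O:9].[C-:8]#[O+:3]`

`C[C:10]1=[C:5](C(F)(F)F)[C:7](=[O:9])[C:8](=[O:3])[O:4]1>>C[C:10]([C:5](C(F)(F)F)=[C:7]=[O:9])=[O:4].[C-:8]#[O+:3]`

One class holds both reactions shown: taken from left to right as drawn, either one is a loss of carbon monoxide from a furan-2,3-dione to an alpha-oxoketene.

One group is swapped between these two drawings: the acetyl member has an acetyl group on C5 where the trifluoromethyl member has a trifluoromethyl group. On the left-hand side of each reaction stands one five-membered ring, made of C5, C7, C8, O4 and C10, with a double bond C5-C10 in the ring and carbonyl oxygens O9 on C7 and O3 on C8. On the right-hand side stand two molecules: an open-chain ketene and carbon monoxide. The bond changes are the same for both members. O4-C8 breaks and C8-C7 breaks. The ring is gone, and C8 with O3 is the carbon monoxide. No new pair of atoms is joined on the right-hand side; what is new are added bonds between atoms already linked. O4-C10 rises to a double bond, giving a ketone at C10. C7-C5 rises to a double bond, giving the ketene unit of C5, C7 and O9. C5-C10 drops to a single bond. C8-O3, double on the left, is a triple bond in carbon monoxide. The changed group sits directly on C5 on both sides, on an atom whose bonds change: a ring carbon on the left, the end carbon of the ketene unit on the right.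

Neither the level nor the medium changes: each number is a reaction energy at B3LYP-D3(BJ)/def2-SVP in the gas phase; which member has the lower, that is the more negative, reaction energy is said only for differences above 1.0 kcal/mol; neither kind of energy has structures of its own: structures and harmonic frequencies are those of B3LYP-D3(BJ)/def2-SVP; either member's reaction energy is a difference between the separate, relaxed molecules of the two sides: right-hand side less left-hand side; zero-point correction means adding, for each molecule, the energy that its harmonic vibrations keep at absolute zero.

The acetyl member has a reaction energy of 22.7 kcal/mol in electronic energy, the trifluoromethyl member one of 21.5 kcal/mol: the trifluoromethyl member is lower in reaction energy by 1.2 kcal/mol.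

The acetyl member's reaction energy in the zero-point-corrected energy amounts to 18.5 kcal/mol, the trifluoromethyl member's to 17.4 kcal/mol: a difference of 1.1 kcal/mol, and the trifluoromethyl member lies lower.

Run the trifluoromethyl member's reaction forwards and the acetyl member's backwards, on paper: the energy of that exchange is the trifluoromethyl member's reaction energy less the acetyl member's.

Between electronic energy and the zero-point-corrected energy the shifts in reaction energy are -4.2 kcal/mol for the acetyl member, -4.1 kcal/mol for the trifluoromethyl member; the difference between the two changes by 0.1 kcal/mol, from -1.2 kcal/mol to -1.1 kcal/mol.

From 281 reactions of this class 387 pairs were formed and counted: signs aside, the median is 4.3 kcal/mol for a reaction energy's shift and 0.1 kcal/mol for a difference's change, and 0.2 kcal/mol bounds the change in eight pairs out of ten; of 227 pairs with a lower member in electronic energy, that member is still the lower in the zero-point-corrected energy in 222, the other one in none, and the call is too close in 5; the pairs counted for the class include this pair.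

On a further pair from this class, carry the difference in electronic energy over unchanged; eight times out of ten the difference in the zero-point-corrected energy lies within 0.2 kcal/mol of that; of the 227 ranked pairs the ranking survives in 222; a difference changes by 0.1 kcal/mol in the median, a reaction energy on its own shifts by 4.3 kcal/mol: at least twice as much; agreement between the two settings is counted; the accuracy of the harmonic treatment is a separate matter.

Carried over unchanged, this pair's difference would be off by 0.1 kcal/mol, within the 0.2 kcal/mol allowed; and the trifluoromethyl member keeps the lower reaction energy from electronic energy to the zero-point-corrected energy.

How often such an estimate holds was counted on some computed cases of the class; for further cases it may hold less often.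

For steps of this kind the more reliable ωB97M-V/def2-TZVP puts the electronic reaction energy about 8 kcal/mol lower than B3LYP-D3(BJ)/def2-SVP does.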